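`[CH3:4][OH:1].Fc1cccc(C[CH:5]=[O:8])c1>>[CH2:4]=[O:1].Fc1cccc(C[CH2:5][OH:8])c1`

`[CH3:4][OH:1].FC[CH:5]=[O:8]>>[CH2:4]=[O:1].FC[CH2:5][OH:8]`

Taken from left to right as drawn, the one reaction is an uncatalysed transfer of two hydrogens from an alcohol to a carbonyl group and so is the other.

Both reactions have the same alcohol on the left-hand side, methanol, and the same carbonyl compound on the right-hand side, formaldehyde. The other molecule on the left-hand side is an aldehyde: `[O:8]=[CH:5]Cc1cccc(F)c1` in the 3-fluorophenyl member, `[O:8]=[CH:5]CF` in the fluoro member. On the right-hand side these two stand as primary alcohols, `[OH:8][CH2:5]Cc1cccc(F)c1` and `[OH:8][CH2:5]CF` respectively. In both members the right-hand side has two bonds that the left-hand side lacks, H4-C5 and H1-O8. Two bonds of the left-hand side are gone, H4-C4 and O1-H1. As drawn, C4-O1 rises to a double bond and C5-O8 drops to a single bond. The one group that is changed is the 3-fluorophenyl ring of the one member, which is a single fluorine atom in the other. On both sides of both reactions, this group is bonded to the unlabelled methylene carbon next to C5, one carbon away from C5 itself. It stands on none of the named atoms. In the 3-fluorophenyl member, the ring is joined to that methylene carbon through a ring carbon, and its fluorine stands meta to that position.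

Reactants and products keep the structures optimised at B3LYP-D3(BJ)/def2-SVP, at whichever level their energy is computed; a difference of 1.0 kcal/mol or less is too close to call; above that, the lower reaction energy is the more negative or less positive one; what is compared throughout is the electronic reaction energy in the gas phase; either member's reaction energy is a difference between the separate, relaxed molecules of the two sides: right-hand side less left-hand side.

At B3LYP-D3(BJ)/def2-SVP the 3-fluorophenyl member shows a reaction energy of 2.5 kcal/mol, the fluoro member one of 0.1 kcal/mol; the fluoro member's reaction energy is the lower of the two, by 2.4 kcal/mol.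

At ωB97M-V/def2-TZVP, 3.1 kcal/mol is computed as the reaction energy of the 3-fluorophenyl member, 0.6 kcal/mol as that of the fluoro member; the fluoro member's reaction energy is the lower of the two, by 2.5 kcal/mol.

Subtracting the 3-fluorophenyl member's reaction energy from the fluoro member's gives the energy of a formal exchange: the fluoro member's reaction forwards, the 3-fluorophenyl member's backwards.

The shifts from B3LYP-D3(BJ)/def2-SVP to ωB97M-V/def2-TZVP are +0.6 kcal/mol (the 3-fluorophenyl member) and +0.5 kcal/mol (the fluoro member); the difference reads -2.4 kcal/mol at B3LYP-D3(BJ)/def2-SVP and -2.5 kcal/mol at ωB97M-V/def2-TZVP and so changes by 0.1 kcal/mol.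

From 225 reactions of this class 249 pairs were formed and counted: signs aside, the median is 0.6 kcal/mol for a reaction energy's shift and 0.5 kcal/mol for a difference's change, and 1.2 kcal/mol bounds the change in eight pairs out of ten; a lower member can be named at B3LYP-D3(BJ)/def2-SVP in 157 pairs: at ωB97M-V/def2-TZVP the same member is lower in 139, the other in none, and the call is too close in 18; this pair was itself counted.

For one more pair from the class, the difference at ωB97M-V/def2-TZVP can be put equal to the one at B3LYP-D3(BJ)/def2-SVP, a rule that is off by 1.2 kcal/mol or less eight times out of ten; the lower member stays the lower in 139 of 157 pairs that can be ranked; one reaction energy alone shifts by 0.6 kcal/mol in the median, more than the 0.5 kcal/mol of a difference but short of double; what is measured is the change of level, not the error of either level.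

In this pair the difference changes by 0.1 kcal/mol, within the rule's 1.2 kcal/mol; at B3LYP-D3(BJ)/def2-SVP as at ωB97M-V/def2-TZVP, the lower reaction energy belongs to the fluoro member.

How often such an estimate holds was counted on some computed cases of the class; for further cases it may hold less often.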